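Nothing here is taken on trust, so begin with the drawing. In `CN(C)C(=O)[C:11]1=[CH:10][C@@H:5]2[CH:3]=[CH:8][C@H:1]1[C:7](=O)[O:9]2` the dimethylamide group sits on C11, and C11 is bonded to the bridgehead C1. C1 also carries C7, the carbonyl carbon of the bridge. O9 joins C7 to the other bridgehead, C5. C5 is bonded to C10 and C3 as well, and the double bonds are drawn at C11-C10 and C3-C8. The whole step as drawn is `CN(C)C(=O)[C:11]1=[CH:10][C@@H:5]2[CH:3]=[CH:8][C@H:1]1[C:7](=O)[O:9]2>>O=[C:7]=[O:9].CN(C)C(=O)[c:11]1[cH:1][cH:8][cH:3][cH:5][cH:10]1`.

The step drawn here, read from left to right, is a retro-Diels-Alder loss of carbon dioxide from the bicyclic adduct of a 2-pyrone and an alkyne.

Two bonds break, C1-C7 and C5-O9. C7 and O9 leave in carbon dioxide. The ring left behind has six carbons and carries the dimethylamide group.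

The forecaster expected one stage through one transition state, with no intermediate. It reasoned that the product side lies low and that the transition state should therefore come on the early side. It also reasoned that both bonds sit in a rigid bicycle and must lengthen for the ring to flatten, so it judged the transition state to be central. On the sequence, the forecaster argued that a stretching C1-C7 would leave electron density on C1. It mistakenly held that this density should spread over the C11-C10 double bond and onto the amide carbonyl; in fact the density can reach C10 but not the amide, which sits on the middle carbon of that allyl unit. It reasoned that C7 with its two oxygens could take up the positive character. Stretching C5-O9 first should instead put cationic character on C5. The forecaster judged that less favourable. It concluded that C1-C7 would run ahead of C5-O9. For the barrier, the forecaster reasoned that the new benzene ring would lower it.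

Ground rules before any number: the level is B3LYP-D3(BJ)/def2-SVP in the gas phase and the energies are given in electronic energy, unless something else is named; a barrier is counted from the minimum at the reactant end of the path. The charges are IAO charges and the bond orders are of Wiberg's kind, in the IAO basis.

Where do C1-C7 and C5-O9 stand at a first look? At 27% of the stretch of the path in which the bonds change the electronic energy at B3LYP-D3(BJ)/def2-SVP in the gas phase is 13.7 kcal/mol above the minimum at the reactant end of the path, with C1-C7 at 1.66 Å (bond order 0.76), C5-O9 at 1.87 Å (0.55).

And where on the way is the saddle? The transition state lies at 34% of the stretch of the path in which the bonds change. The blind forecast that the transition state would be central does not hold: the two breaking bonds have made 38% of their change in bond order at the transition state, on average: by that measure (under 40% early, over 60% late) it is early; where it lies on the way, in per cent of the stretch, is another measure.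

Which bond moves first, C1-C7 or C5-O9? The blind forecast that C1-C7 would change before C5-O9 along the path does not hold: along the path C5-O9 changes before C1-C7. C5-O9 reaches half of its change at 34% of the stretch of the path in which the bonds change, while C1-C7 reaches half of its change at 52% of that stretch.

Do those two changes fall into separate stages? The blind forecast that the path would run in one stage holds: along the path the bonds change in one stage.

How high is the saddle? The calculation gives a 19.2 kcal/mol barrier in electronic energy above the minimum at the reactant end of the path at ωB97M-V/def2-TZVP//B3LYP-D3(BJ)/def2-SVP in the gas phase, beside a 14.5 kcal/mol barrier in electronic energy above the minimum at the reactant end of the path at B3LYP-D3(BJ)/def2-SVP in the gas phase. The blind forecast of 26.0 kcal/mol for the barrier in electronic energy above the minimum at the reactant end of the path at B3LYP-D3(BJ)/def2-SVP in the gas phase came out 11.5 kcal/mol too high.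

And past the saddle, what remains of C1-C7 and C5-O9? At 73% of the stretch of the path in which the bonds change the electronic energy at B3LYP-D3(BJ)/def2-SVP in the gas phase is 5.1 kcal/mol below the minimum at the reactant end of the path, with C1-C7 at 2.09 Å (bond order 0.23), C5-O9 at 2.24 Å (0.07).

The point at 73% of that stretch is not the path's end: its energy stands 47.3 kcal/mol above the minimum at the product end of the path. The step as a whole comes to a reaction energy of -52.4 kcal/mol in electronic energy between the minima at the two ends of the path at B3LYP-D3(BJ)/def2-SVP in the gas phase.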